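A forecaster working from the drawn structures alone could see the two species of one step, the bonds that change, the level of theory and the medium, and it could see no number of the calculation. This discussion keeps apart what such a reader might infer and what the calculation contains.

The step as drawn is `CC(C)[C:9](=[N:6]\C)/[CH:4]=[C:2](/C)[O:3][C:1](C)=O>>CC(C)/[C:9]([N:6](C)[C:1](C)=O)=[CH:4]/[C:2](C)=[O:3]`.

As drawn, from left to right, this step is a 1,5-shift of an acyl group from oxygen to nitrogen.

On the left, the acetyl carbon C1 is bonded to O3, and O3 is bonded to C2, which also carries a methyl group. C2 is joined by a double bond to C4, C4 is bonded to C9, and C9 carries an isopropyl group and a double bond to N6. N6 bears a methyl group. The chain of N6, C9, C4, C2 and O3 links the two atoms between which C1 moves. On the right, C1 is bonded to N6, O3 is a ketone oxygen on C2, and the double bond of the carbon chain lies between C9 and C4. C1 keeps its carbonyl oxygen and its methyl group on both sides. In the drawn change, N6-C1 forms and O3-C1 breaks. C9-C4 and C2-O3 each rise to a double bond, while N6-C9 and C4-C2 each drop to a single bond.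

From these structures the forecaster reasoned that the lone pair of N6 could reach C1 across the chain. It reasoned that the shift could then run in one concerted step, with a tetrahedral-like geometry at C1. The forecaster judged that N6 would be a moderate nucleophile and that O3 would be a reasonable leaving group. The forecaster expected the conjugated chain to pre-organise the two ends for the attack. The forecaster inferred a single figure for the barrier of this uncatalysed migration. Both N6-C1 and O3-C1 were expected to be partial at the transition state, and each should stand distant from its final or initial value. The forecaster concluded that the transition state would be central, roughly midway along the path.

The calculation can now be taken up, beginning with the energies. Barriers are counted from the reactant at its lowest located minimum; unless something else is named they are given in electronic energy, in the gas phase, at ωB97M-V/def2-TZVP//B3LYP-D3(BJ)/def2-SVP. For the step as a whole, the calculation gives a reaction energy of -11.3 kcal/mol in electronic energy between the separate, relaxed molecules of the two sides at ωB97M-V/def2-TZVP//B3LYP-D3(BJ)/def2-SVP in the gas phase. The climb to the transition state is a barrier in electronic energy above the reactant at its lowest located minimum at ωB97M-V/def2-TZVP//B3LYP-D3(BJ)/def2-SVP in the gas phase that comes to 7.7 kcal/mol. The blind forecast of 23.0 kcal/mol for the barrier in electronic energy above the reactant at its lowest located minimum at ωB97M-V/def2-TZVP//B3LYP-D3(BJ)/def2-SVP in the gas phase came out 15.3 kcal/mol too high.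

The optimised transition state has a single imaginary frequency of 291i cm-1. The motion in this mode can be divided between the two bonds at C1: N6-C1 makes up 83% of the stretching of the two forming and breaking bonds in the imaginary mode, and O3-C1 makes up 17% of the stretching of the two forming and breaking bonds in the imaginary mode.

Lengths come next, taken one bond at a time. On the nitrogen side, the path supplies N6-C1 at 1.39 Å at the product end of the path, and the transition state has N6-C1 at 1.87 Å at the transition state. The forecast of 1.85 Å for N6-C1 came out 0.02 Å too short, which counts as a hit. On the oxygen side, the path supplies O3-C1 at 1.38 Å at the reactant end of the path, and the transition state has O3-C1 at 1.53 Å at the transition state. The forecast of 1.80 Å for O3-C1 came out 0.27 Å too long.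

The electronic description of the same structure comes from bond orders and charges. Charges are IAO charges and bond orders are Wiberg bond orders in the IAO basis, at B3LYP-D3(BJ)/def2-SVP. The two bonds at C1 appear with N6-C1 with a bond order of 0.45 at the transition state and O3-C1 with a bond order of 0.70. Along the chain, the calculation has C9-C4 with a bond order of 1.20 and C2-O3 with a bond order of 1.21. The remaining two bonds of the chain appear with N6-C9 with a bond order of 1.61 and C4-C2 with a bond order of 1.54.

Three atoms take part directly in the transfer, and each can be read at two points of the path. For the nitrogen, the calculation has N6 with a charge of -0.30 e at the reactant end of the path and N6 with a charge of -0.21 e at the transition state. For the oxygen, the corresponding values are O3 with a charge of -0.33 e at the reactant end of the path and O3 with a charge of -0.36 e at the transition state. For the migrating carbon, they are C1 with a charge of 0.54 e at the reactant end of the path and C1 with a charge of 0.51 e at the transition state.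

The remaining question is where the transition state stands on the path. N6-C1 has covered 37% of the way to its product bond order. O3-C1 has covered 28% of the way to its product bond order. On average the two forming and breaking bonds stand at 33% of their change in bond order. The blind forecast that the transition state would be central does not hold: this is an early transition state.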